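Bonds to track in `CCc1ccc[c:1](-[c:4]2[n:6][o:5][c:2](=O)[o:7]2)c1>>CCc1ccc[c:1]([N:6]=[C:4]=[O:7])c1.O=[C:2]=[O:5]`: C1-N6, C1-C4, N6-O5 and C2-O7. As drawn, from left to right, this step is a loss of carbon dioxide from a dioxazolone to an isocyanate (the Lossen type).

Left side, one molecule: a benzene ring joined through C1 to a five-membered ring made of C4, N6, O5, C2 and O7. That ring holds two carbons, one nitrogen and two oxygens, with N6 bonded to O5 and O7 bridging C2 and C4. C2 also carries a carbonyl oxygen outside the ring, unlabelled in the drawing. Right side, two molecules: the isocyanate, with the chain N6, C4, O7 on C1 of the benzene ring, and carbon dioxide, made of C2, O5 and that unlabelled oxygen.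

One new bond appears, C1-N6, which puts the benzene ring on nitrogen. C1-C4 is lost, which takes that ring off the carbon of the five-membered ring. Two ring bonds break as well, N6-O5 and C2-O7, and these open the five-membered ring in two places and separate C2 and O5 from the remaining ring atoms. C4-O7 rises to a double bond in the isocyanate, and O5-C2 rises to a double bond in the carbon dioxide. The benzene ring bears an ethyl group meta to C1.

Both reaction energies are taken between the separate, relaxed molecules of the two sides, the reactant side's energy being taken off the product side's; in this class one molecule becomes two; the geometries, the harmonic frequencies and the energies all come from one level, B3LYP-D3(BJ)/def2-SVP in the gas phase. This step's reaction energy: -40.7 kcal/mol in electronic energy, -43.4 kcal/mol with zero-point energy; the correction is -2.7 kcal/mol. Every vibration keeps some energy even at absolute zero, its zero-point energy; two molecules made from one have fewer vibrations together than the one had. Leaving the class aside and counting all 8,144 computed steps in which one molecule becomes two, none larger than 24 non-hydrogen atoms, the correction has a median of -3.8 kcal/mol, and four in five lie between -5.0 kcal/mol and -2.4 kcal/mol; so a step of no known class is estimated by its electronic reaction energy less 3.8 kcal/mol, with 1.4 kcal/mol as the margin. For the 256 steps counted in this class alone the correction has a median of -2.6 kcal/mol and spans -2.8 kcal/mol to -2.5 kcal/mol in four cases of five; this step's own correction lies inside that range. The finer rule puts the reaction energy with zero-point energy of a further step of the class at its electronic reaction energy less 2.6 kcal/mol, margin 0.2 kcal/mol, as far as that range reaches from the median; the margins told here describe the correction's spread, not the reaction energy's accuracy. This step by the coarser rule: -44.5 kcal/mol, against -43.4 kcal/mol from the calculation, a gap of 1.1 kcal/mol, inside that rule's margin of 1.4 kcal/mol. The class's rule on this step: -40.7 kcal/mol less 2.6 kcal/mol gives -43.3 kcal/mol, 0.1 kcal/mol from the computed -43.4 kcal/mol, inside the class's margin of 0.2 kcal/mol; on this step the class's rule is the closer of the two.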